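For the reaction `[O:9]=[CH2:3].NC[CH:4]([OH:8])[CH3:6]>>NC[CH:4]=[O:8].[OH:9][CH2:3][CH3:6]`, how high is the barrier, and what are the four distances C3-C6, O9-H8, C6-C4 and H8-O8 at the transition state? The convention of the answer is given next. The energies are electronic energies at B3LYP-D3/TZVP in the gas phase, each side as the set optimised it, each molecule on its own: the energies and the saddle point come from the RGD1 data set, which assigned the saddle point to this reaction with a trained classifier and reports no path followed from it at a DFT level. Ours are the bond orders (Wiberg, IAO basis) and the IAO charges, at B3LYP-D3(BJ)/def2-SVP on the set's geometries.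

The solution begins with the drawn structures. In the reactants, `[O:9]=[CH2:3]` holds a carbon-oxygen double bond, and `NC[CH:4]([OH:8])[CH3:6]` carries on C4 a hydroxyl group, a methyl group and an aminomethyl group. In the products, the methyl carbon C6 sits on C3 and the former H8 sits on O9, which gives `[OH:9][CH2:3][CH3:6]`; what remains is the aldehyde `NC[CH:4]=[O:8]`. Two bonds form, C3-C6 and O9-H8. Two bonds break, C6-C4 and H8-O8. C4-O8 rises to a double bond, and C3-O9 drops to a single bond. The reacting atoms C3, C6, C4, O8, H8 and O9 form a ring of six atoms at the transition state.

Where do the methyl group and the hydrogen stand between their two partners at the saddle point? The optimised structure has C3-C6 at 2.16 Å and O9-H8 at 1.25 Å and C6-C4 at 2.18 Å and H8-O8 at 1.14 Å at the transition state. How far has each bond changed there? By the bond orders, C3-C6 has made 45% of its change in bond order, and O9-H8 has made 44% of its change in bond order. For the two breaking bonds, C6-C4 has made 58% of its change in bond order, and H8-O8 has made 45% of its change in bond order. What kind of transition state is this? The calculation finds a synchronicity of 0.93 at the transition state, and this is a central transition state.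

How high is the climb? It comes out as a barrier of 59.7 kcal/mol above the separate reactants. What does the exchange return? The two sides differ by a -5.3 kcal/mol reaction energy. The back reaction faces a 65.0 kcal/mol reverse barrier above the separate products.

The answer: a barrier of 59.7 kcal/mol above the separate reactants at B3LYP-D3/TZVP; C3-C6 at 2.16 Å and O9-H8 at 1.25 Å and C6-C4 at 2.18 Å and H8-O8 at 1.14 Å at the transition state.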